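Read as drawn, the reactant `C/[CH:5]=[C:9](\N)[NH:7][CH:2](O)[CH3:8]` carries a good deal of functionality around the atoms that react. C2 bears a hydroxyl group, the methyl carbon C8 and the nitrogen N7. N7 in turn is bonded to C9, which carries an amino group and is doubly bonded to C5. C5 itself holds one hydrogen and one methyl group. In the product `C[CH:5](/[C:9](N)=[NH+:7]\[CH-:2]O)[CH3:8]` the methyl carbon C8 is found on C5, which thereby becomes the centre of an isopropyl group. C2 keeps its hydroxyl group and is drawn with a negative formal charge, next to a positively charged N7 that is now doubly bonded to C9.

The bookkeeping is short. C8-C5 forms and C2-C8 breaks, so a methyl group passes from one carbon to another across the N7 and C9 atoms that link them. The double bond drawn at C9-C5 drops to a single bond.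

Three questions remain open after this reading of the structures. Where do the two bonds to the migrating methyl stand at given points of the path? Where along the bond changes does the transition state lie? How high is the barrier for moving an intact methyl group in this way?

Two conventions are needed for what follows: the charges are IAO charges and the bond orders are of Wiberg's kind, in the IAO basis, and energies are given in electronic energy at B3LYP-D3(BJ)/def2-SVP in the gas phase, unless something else is named, and a barrier is counted from the minimum at the reactant end of the path.

The place to begin is the reactant end, with attention on the distances from C8 to its old and its new partner. In the calculation, at 3% of the stretch of the path in which the bonds change the electronic energy at B3LYP-D3(BJ)/def2-SVP in the gas phase is 35.3 kcal/mol above the minimum at the reactant end of the path, with C8-C5 at 2.59 Å (bond order 0.03), C2-C8 at 1.79 Å (0.92).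

As to the shape of the profile, the path has a single stage. For the location of the saddle point within it, the transition state comes at 62% of the stretch of the path in which the bonds change, and judged by how far the bond changes have come, the transition state is central. The progress of each bond can be placed on the same scale. For the bond to the old partner, C2-C8 is half changed at 52% of the stretch of the path in which the bonds change. For the bond to the new partner, C8-C5 is half changed at 60% of that stretch.

Beyond the saddle point, the quantities to inspect are again the two distances from C8, along with the energy that the molecule still carries. The computed path shows that at 77% of the stretch of the path in which the bonds change the electronic energy at B3LYP-D3(BJ)/def2-SVP in the gas phase is 74.2 kcal/mol above the minimum at the reactant end of the path, with C8-C5 at 1.91 Å (bond order 0.76), C2-C8 at 2.43 Å (0.20).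

There remains the height of the barrier. The path itself yields a barrier of 78.4 kcal/mol in electronic energy above the minimum at the reactant end of the path at B3LYP-D3(BJ)/def2-SVP in the gas phase. A single-point evaluation on the same geometries returns a barrier of 85.8 kcal/mol in electronic energy above the minimum at the reactant end of the path at ωB97M-V/def2-TZVP//B3LYP-D3(BJ)/def2-SVP in the gas phase.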